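At the reactant end of the path stand two molecules, the alcohol `N#Cc1cccc([CH2:9][OH:4])c1` and the aldehyde `[O:1]=[CH:5]CF`. The benzene ring of the alcohol carries a cyano group and, in the meta position to it, the carbon C9. C9 is bonded to the oxygen O4 and to the hydrogen H9, and O4 carries the hydrogen H4. In the aldehyde, C5 is double-bonded to O1 and joined to a carbon that bears fluorine. The reaction as drawn is `N#Cc1cccc([CH2:9][OH:4])c1.FC[CH:5]=[O:1]>>N#Cc1cccc([CH:9]=[O:4])c1.FC[CH2:5][OH:1]`. As drawn, from left to right, this step is an uncatalysed transfer of two hydrogens from an alcohol to a carbonyl group. The drawing names the changes. H9-C9 and O4-H4 break, while H9-C5 and H4-O1 form. H9 thus moves from C9 to C5, and H4 moves from O4 to O1. C9-O4 rises to a double bond, which gives the aldehyde `N#Cc1cccc(C=O)c1`, and C5-O1 drops to a single bond, which gives the alcohol `OCCF`. Each of the two moving hydrogens has one bond to lose and one to gain.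

The setting, unless another is named: electronic energy, B3LYP-D3(BJ)/def2-SVP, the gas phase, with a barrier measured from the complex of the two partners. In what comes next, by bond order is meant the Wiberg bond order in the IAO basis. The bonds to look at along the path are H9-C5, H4-O1, H9-C9 and O4-H4. At 6% of the stretch of the path in which the bonds change, the electronic energy at B3LYP-D3(BJ)/def2-SVP in the gas phase is 9.0 kcal/mol above the complex of the two partners, with H9-C5 at 1.94 Å (bond order 0.05), H4-O1 at 1.65 Å (0.10), H9-C9 at 1.11 Å (0.88), O4-H4 at 0.98 Å (0.77).

With these four bonds in view, the next matter is the top of the climb. Where does the transition state lie? The transition state lies at 48% of the stretch of the path in which the bonds change. How high is that saddle point? It stands at a 26.2 kcal/mol barrier in electronic energy above the complex of the two partners at B3LYP-D3(BJ)/def2-SVP in the gas phase. Beside it stands a 32.6 kcal/mol barrier in electronic energy above the complex of the two partners at ωB97M-V/def2-TZVP//B3LYP-D3(BJ)/def2-SVP in the gas phase.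

How far have the four forming and breaking bonds come at that point? The four forming and breaking bonds have made 48% of their change in bond order at the transition state, on average: by that measure (under 40% early, over 60% late) it is central; where it lies on the way, in per cent of the stretch, is another measure. What of the two bonds at H4? H4-O1 and O4-H4 are about equally far along at the transition state. And the two bonds at H9? H9-C9 and H9-C5 are about equally far along at the transition state. Do the two breaking bonds H9-C9 and O4-H4 change together or one after the other? Along the path H9-C9 and O4-H4 change together. Along the path the bonds change in one stage.

The same four bonds are the ones to read on the product side of the saddle point, at H9 and H4. At 77% of the stretch of the path in which the bonds change, the electronic energy at B3LYP-D3(BJ)/def2-SVP in the gas phase is 8.8 kcal/mol above the complex of the two partners, with H9-C5 at 1.11 Å (bond order 0.85), H4-O1 at 0.98 Å (0.74), H9-C9 at 1.80 Å (0.08), O4-H4 at 1.55 Å (0.13). From the point at 77% of that stretch the energy has 10.7 kcal/mol yet to fall to the minimum at the product end of the path. The path closes with a reaction energy of -1.9 kcal/mol in electronic energy between the minima at the two ends of the path at B3LYP-D3(BJ)/def2-SVP in the gas phase.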